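`COC(=O)Cc1cc[c:7]([O:6]/[CH:4]=[N:9]/C)nc1`

I begin with what is drawn. C7 is a ring carbon, and the ring nitrogen stands right beside it. C7 carries O6. O6 is joined to C4, which has one hydrogen. C4 is double-bonded to N9, and N9 carries a methyl group. The ring has six atoms, one of them nitrogen. Across the ring from C7 sits a methylene group bearing a methyl ester group. I write the step down: `COC(=O)Cc1cc[c:7]([O:6]/[CH:4]=[N:9]/C)nc1>>COC(=O)Cc1cc[c:7]([N:9](C)[CH:4]=[O:6])nc1`

As drawn, from left to right, this step is a Chapman rearrangement.

Now the bonds. C7-N9 forms and C7-O6 breaks. O6-C4 rises to a double bond. C4-N9 drops to a single bond. So C7 trades O6 for N9 in this step.

What should happen? The forecaster reasoned that N9 would attack C7 as C7-O6 let go. The forecaster pictured one stage with no discrete intermediate. The forecaster argued that the ring nitrogen would take up charge from the ring. The addition would then be comparatively easy, and C7-N9 would run ahead of C7-O6. The poor angle of attack at C7 would push the barrier up, and the ring nitrogen would moderate it. The forecaster reasoned that a downhill change would pull the transition state toward the reactant side. The stretched breaking bond would pull against that, and the forecaster concluded that the transition state would be central.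

Now I walk the path from the reactant end. Unless something else is named, barriers are counted from the minimum at the reactant end of the path and given in electronic energy, in the gas phase, at B3LYP-D3(BJ)/def2-SVP. The bond orders are of Wiberg's kind, in the IAO basis.

Where is the transition state? The transition state is reached at 39% of the stretch of the path in which the bonds change. The blind forecast that the transition state would be central holds: early or late is judged here by the bond orders: on average the two forming and breaking bonds have come 46% of their way at the transition state (early under 40%, late over 60%), which makes it central; the place on the way, in per cent of the stretch, is a second measure.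

How high does it stand? The calculation gives a 39.6 kcal/mol barrier in electronic energy above the minimum at the reactant end of the path at ωB97M-V/def2-TZVP//B3LYP-D3(BJ)/def2-SVP in the gas phase. I commit to a 40.0 kcal/mol barrier in electronic energy above the minimum at the reactant end of the path at B3LYP-D3(BJ)/def2-SVP in the gas phase as the path's own barrier. The blind forecast of 32.0 kcal/mol for the barrier in electronic energy above the minimum at the reactant end of the path at B3LYP-D3(BJ)/def2-SVP in the gas phase was 8.0 kcal/mol too low.

How do C7-N9 and C7-O6 run against each other? The blind forecast that C7-N9 would change before C7-O6 along the path does not hold: along the path C7-O6 and C7-N9 change together. On the shape of the path, the forecast that the path would run in one stage holds: along the path the bonds change in one stage.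

I stay with C7-N9 and C7-O6 and go on along the path. Once 50% of the stretch of the path in which the bonds change lies behind, the electronic energy at B3LYP-D3(BJ)/def2-SVP in the gas phase has come to 35.4 kcal/mol above the minimum at the reactant end of the path; C7-N9 measures 1.73 Å (bond order 0.67), C7-O6 measures 1.87 Å (0.33).

I keep my eye on C7-O6 and read the next point. Once 98% of that stretch lies behind, the energy has come to -9.7 kcal/mol; C7-N9 measures 1.44 Å (bond order 0.96), C7-O6 measures 2.51 Å (0.01).

The point at 98% of that stretch is not the path's end: its energy stands 14.1 kcal/mol above the minimum at the product end of the path. The step comes out with a -23.8 kcal/mol reaction energy in electronic energy between the minima at the two ends of the path at B3LYP-D3(BJ)/def2-SVP in the gas phase.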